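`CC(=O)c1ccc(-[c:1]2[n:9][s:6][c:8](=O)[o:3]2)o1`

Let us begin with what sits on the ring. A furan is attached directly to C1, and that furan carries an acetyl group on its other carbon next to the furan oxygen. C1 has N9 and O3 as its neighbours in the ring, and C8 stands between O3 and S6 with a carbonyl oxygen of its own. The heterocycle is a five-membered ring.

On the board we write the step as `CC(=O)c1ccc(-[c:1]2[n:9][s:6][c:8](=O)[o:3]2)o1>>CC(=O)c1ccc([C:1]#[N+:9][S-:6])o1.O=[C:8]=[O:3]`. As drawn, from left to right, this step is a loss of carbon dioxide from a 1,3,4-oxathiazol-2-one to a nitrile sulfide. Two bonds break, C1-O3 and S6-C8. C8-O3 rises to a double bond in the carbon dioxide, and C1-N9 is drawn triple on the right-hand side.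

What would we say from these structures alone? The forecaster reasoned that the stability of carbon dioxide would pull the step forward, but it also reasoned that the high-energy nitrile sulfide would keep the step from running strongly downhill. From that balance the forecaster inferred a value for the barrier. The forecaster judged S6-C8 to be the weaker and longer of the two breaking bonds. It expected C1-O3 to hold on longer, and it expected S6-C8 to change before C1-O3. The forecaster pictured a single transition state with no intermediate, so it expected one stage. The forecaster concluded that the transition state would sit midway between the two ends.

We now follow the path from the reactant end. Energies are given in electronic energy at B3LYP-D3(BJ)/def2-SVP in the gas phase, unless something else is named, and a barrier is counted from the minimum at the reactant end of the path. Bond orders are Wiberg bond orders in the IAO basis. Our eyes stay on C1-O3 and S6-C8: at 1% of the stretch of the path in which the bonds change the electronic energy at B3LYP-D3(BJ)/def2-SVP in the gas phase is 5.7 kcal/mol above the minimum at the reactant end of the path, with C1-O3 at 1.43 Å (bond order 0.97), S6-C8 at 1.87 Å (0.96).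

Where does the transition state lie? The transition state lies at 51% of the stretch of the path in which the bonds change. C1-O3 and S6-C8 are again what we read there: at 51% of the stretch of the path in which the bonds change the electronic energy at B3LYP-D3(BJ)/def2-SVP in the gas phase is 35.8 kcal/mol above the minimum at the reactant end of the path, with C1-O3 at 2.01 Å (bond order 0.29), S6-C8 at 2.25 Å (0.49). At 51% of that stretch the path is not yet at its end: the energy there lies 28.2 kcal/mol above the minimum at the product end of the path. The calculation gives a reaction energy in electronic energy between the minima at the two ends of the path at B3LYP-D3(BJ)/def2-SVP in the gas phase that comes to 7.6 kcal/mol.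

How high is the barrier? We arrive at a barrier of 44.6 kcal/mol in electronic energy above the minimum at the reactant end of the path at ωB97M-V/def2-TZVP//B3LYP-D3(BJ)/def2-SVP in the gas phase and a barrier of 35.8 kcal/mol in electronic energy above the minimum at the reactant end of the path at B3LYP-D3(BJ)/def2-SVP in the gas phase. The blind forecast of 32.0 kcal/mol for the barrier in electronic energy above the minimum at the reactant end of the path at B3LYP-D3(BJ)/def2-SVP in the gas phase was 3.8 kcal/mol too low.

Do C1-O3 and S6-C8 change together or one after the other? The blind forecast that S6-C8 would change before C1-O3 along the path has the numbers leaning against it: they put C1-O3 ahead, though not by enough on every measure for a firm call. C1-O3 is further along than S6-C8 at the transition state. As to the place of the saddle point, the blind forecast that the transition state would be central does not hold: judged by how far the bond changes have come at the transition state, 63% on average (under 40% early, over 60% late), the transition state is late; the per cent of the stretch says where it lies on the way, which is another measure. The blind forecast that the path would run in one stage holds: the path runs in one stage. This step's reaction energy is better taken from ωB97M-V/def2-TZVP, which on the same geometries gives +18.2 kcal/mol.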